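Two bonds have to be made or broken in `CC(C)(C)O[C:3](=[CH2:6])[CH2:2][Se@@:7](C)=[O:1]>>CC(C)(C)O[C:3]([CH2:6][O:1][Se:7]C)=[CH2:2]`: C6-O1 forms and C2-Se7 breaks. The step drawn here, read from left to right, is a [2,3]-sigmatropic rearrangement of an allylic sulfoxide or selenoxide (the Mislow-Evans type). The reactant, `[CH2:6]=[C:3]([CH2:2][Se@@:7](C)=[O:1])OC(C)(C)C`, is an allylic selenoxide built on the three-carbon chain C2, C3, C6. C2 is a methylene carbon that joins this chain to selenium. C3, the central carbon of the chain, carries no hydrogen; a tert-butoxy group sits on it through an oxygen atom. C6 is the terminal methylene carbon, joined to C3 by a double bond, and this double bond with its tert-butoxy group is an enol ether. As drawn, Se7 bears three groups: O1 by a double bond, a methyl group, and C2. The drawing marks Se7 as a stereocentre. O1 is bonded to Se7 alone, and C6 has no bond to O1 or Se7 in the reactant. O1 and C6 are the two ends of the atom chain O1, Se7, C2, C3, C6, and the new bond joins these ends. Three further bonds change in the same step: C3-C2 rises to a double bond, C6-C3 drops to a single bond, and Se7-O1 drops to a single bond. At the saddle point the reacting atoms form a ring of five atoms: O1, C6, C3, C2 and Se7. The product, `[CH2:2]=[C:3]([CH2:6][O:1][Se:7]C)OC(C)(C)C`, has its carbon-carbon double bond at C3-C2, with C2 as the new terminal methylene carbon, and C6 now bears O1. Se7 now bears two groups, O1 and the methyl group, and its drawn stereo mark is gone. The tert-butoxy group remains on C3, and the methyl group remains on Se7. Geometries from B3LYP-D3(BJ)/def2-SVP; on them electronic energies in the gas phase, barriers from the reactant at its lowest located minimum. This step's barrier is 13.4 kcal/mol at B3LYP-D3(BJ)/def2-SVP and 16.7 kcal/mol at B3LYP-D3(BJ)/def2-TZVP: it moves by +3.3 kcal/mol. In its class, 99 steps computed alike, the same change comes to +5.9 kcal/mol in the median and to between +2.4 kcal/mol and +7.2 kcal/mol in eight of ten: this step lies inside that span. Add the class's median to a barrier at B3LYP-D3(BJ)/def2-SVP: in eight of ten or more of these steps the sum lay within 3.5 kcal/mol of the barrier at B3LYP-D3(BJ)/def2-TZVP; on a next step of the class allow for as much. For this step the sum is 19.3 kcal/mol and the barrier at B3LYP-D3(BJ)/def2-TZVP 16.7 kcal/mol: 2.6 kcal/mol apart, within the allowance; without the median added the miss is 3.3 kcal/mol; this step is one of the 99 steps counted.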